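The forecaster thought first that nothing in these structures would help the change. The reactants are `O[C:8](=[O:3])[CH2:7][CH3:4]` and `C[OH:5]`, and the single product is `C[O:5][CH2:7][C:8](O)([OH:3])[CH3:4]`. Between the drawn structures C8-C4, C7-O5 and O3-H5 form, while C7-C4 and O5-H5 break. The reacting atoms make a ring of six at the saddle point.

How high should the barrier be? The forecaster reasoned that the bond between the two saturated carbons would be strong and unpolarised. It reasoned that methyl would be a poor migrating group and that the acid's own hydroxyl group would dull the carbonyl carbon. Neutral methanol was thought to be a weak nucleophile. With five bonds changing at once, the forecaster expected a very high barrier.

Where should the proton sit? The forecaster argued that the proton transfer would be the more advanced change, because protonating O3 should make C8 ready to accept the methyl group and should make O5 ready to attack C7. It expected H5 to lie mostly on O3 at the saddle point.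

And the methyl group? The forecaster pictured it bridging C7 and C8 and leaning toward C8, with a separation that should exceed a normal single bond between carbons.

What look should the transition state have? The forecaster expected the product to lie above the reactants, having given up its carboxyl group. With the proton thought to be essentially delivered, the forecaster judged the transition state to be late.

Bond orders (Wiberg, IAO basis) and IAO charges are ours, at B3LYP-D3(BJ)/def2-SVP on the geometries of the RGD1 data set. The saddle point and the energies are that set's own: electronic energies at B3LYP-D3/TZVP in the gas phase, each side as the set optimised it, each molecule on its own. The set assigned the saddle point to this reaction with a trained classifier, and it reports no path followed from it at a DFT level.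

What does the migrating methyl group show? The optimised saddle point has C8-C4 measuring 1.76 Å at the transition state, and the forecast of 1.85 Å for C8-C4 came out 0.09 Å too long, which counts as a hit. The bond it gives up appears as C7-C4 measuring 2.20 Å. In bond orders, C8-C4 stands at 61% of its change in bond order, and C7-C4 stands at 71% of its change in bond order.

Where is the proton? The same structure has O3-H5 measuring 1.73 Å. On this distance, the forecast of 1.05 Å for O3-H5 came out 0.68 Å too short. Its old partner keeps it close, with O5-H5 measuring 1.01 Å. Counted as shares, O3-H5 stands at 17% of its change in bond order, and O5-H5 stands at 19% of its change in bond order.

How does the proton compare with the methyl group? At the transition state, O3-H5 is less advanced than C8-C4, and C7-C4 is further along than O5-H5 at the transition state. The blind forecast that the proton transfer would be the more advanced change does not hold.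

What of the new carbon-oxygen bond? The calculation finds C7-O5 measuring 2.09 Å at the transition state, and C7-O5 stands at 32% of its change in bond order.

How far has the whole set come? Over all five bonds, the several forming and breaking bonds have made 40% of their change in bond order on average. The blind forecast that the transition state would be late does not hold: the transition state is early.

What are the energies? Between the two sides lies an 11.8 kcal/mol reaction energy. The way back meets a reverse barrier above the product that comes to 68.5 kcal/mol. In the forward direction the data set has a barrier of 80.3 kcal/mol above the separate reactants; the blind forecast of 95.0 kcal/mol for the barrier came out 14.7 kcal/mol too high.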